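`C[C:9](C)=[O+:6][O-:1].CC[OH:3]`

Two methyl groups sit on C9 of the carbonyl oxide `C[C:9](C)=[O+:6][O-:1]`, and an ethyl group sits on O3 of the alcohol `CC[OH:3]`, whose hydroxyl hydrogen is H3. The product side holds one molecule, `CC[O:3][C:9](C)(C)[O:6][OH:1]`. The step drawn here, read from left to right, is an addition of the O-H bond of a single water or alcohol molecule across a carbonyl oxide, computed in the gas phase. In the carbonyl oxide, C9 is doubly bonded to O6, which bears a formal positive charge, and the terminal O1 bears a formal negative charge. On the product side, C9-O3 is a new bond, joining the alcohol oxygen to the carbon that holds the two methyl groups. O3-H3 is lost: H3 passes from O3 to O1, and O1-H3 is the new bond at the end of the chain. C9-O6 drops to a single bond. C9 now carries four single bonds, to two methyl carbons, O3 and O6. O3 stands between the ethyl group and C9. The product carries no formal charges. All energies are electronic energies in the gas phase; a reaction energy is the difference between the separate, relaxed molecules of the two sides; the two levels differ in how the energy is computed, not in the structures: the geometries are those of B3LYP-D3(BJ)/def2-SVP. The reaction energy of this step is -45.4 kcal/mol at M06-2X/def2-TZVP, -43.8 kcal/mol at ωB97M-V/def2-TZVP, a shift of +1.6 kcal/mol. In this class, with 95 steps counted, shifts run from +0.5 kcal/mol to +2.2 kcal/mol in eight cases of ten, with a median of +1.6 kcal/mol; among those counted, this step lies inside that span. For a further step in this class, add 1.6 kcal/mol to its reaction energy at M06-2X/def2-TZVP to estimate the one at ωB97M-V/def2-TZVP, with a margin of 1.1 kcal/mol, that span's farthest reach from its median; it is the shift's spread that the margin measures: how near either level comes to the true value is another matter. On this step -45.4 kcal/mol plus 1.6 kcal/mol gives -43.8 kcal/mol, which is the value computed at ωB97M-V/def2-TZVP to the tenth.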